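Groups first, straight from the drawing: in `O=[c:2]1[o:4][n:6][c:5]([CH2:3]CC(F)F)[o:1]1>>O=[C:2]=[O:4].FC(F)C[CH2:3][N:6]=[C:5]=[O:1]` an exocyclic oxygen sits double-bonded on C2, and C5 carries a three-carbon chain through its methylene carbon C3, the end carbon of that chain bearing two fluorines. The step drawn here, read from left to right, is a loss of carbon dioxide from a dioxazolone to an isocyanate (the Lossen type).

The left side is one molecule, `O=[c:2]1[o:4][n:6][c:5]([CH2:3]CC(F)F)[o:1]1`, with a five-membered ring of two carbons, two oxygens and one nitrogen. Round that ring, C2 is bonded to O1 and O4, O4 to N6, N6 to C5, and C5 back to O1. N6 carries nothing beyond its two ring neighbours, and C3 carries two hydrogens and the next methylene of the chain. The right side is two molecules. One is carbon dioxide, `O=[C:2]=[O:4]`, built from C2, O4 and the exocyclic oxygen. The other is the isocyanate `[O:1]=[C:5]=[N:6][CH2:3]CC(F)F`, where N6 stands between C3 and C5, and C5 ends in O1.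

One bond is new on the product side: C3-N6 forms. Three are gone: C3-C5, N6-O4 and C2-O1 all break. C3 passes from C5 to N6, chain and all. C5-O1 rises to a double bond. O4-C2 rises to a double bond as well.

A reaction energy is the difference between the separate, relaxed molecules of the two sides; the geometries come from B3LYP-D3(BJ)/def2-SVP and stay the same at both levels; the energies are electronic, in the gas phase. At B3LYP/def2-SVP this step's reaction energy is -42.9 kcal/mol; at B3LYP-D3(BJ)/def2-SVP it is -39.0 kcal/mol; that is a shift of +3.9 kcal/mol. In this class, with 256 steps counted, the same change of level shifts the reaction energy by +3.5 kcal/mol in the median, by +3.2 kcal/mol to +4.2 kcal/mol in eight of ten; among those counted, this step lies inside that span. Given a further step of the class, the reaction energy at B3LYP-D3(BJ)/def2-SVP is estimated as the one at B3LYP/def2-SVP plus 3.5 kcal/mol, usually to within 0.7 kcal/mol, that span's farthest reach from its median; it is the shift's spread that the margin measures: how near either level comes to the true value is another matter. For this step the rule yields -42.9 kcal/mol plus 3.5 kcal/mol, that is -39.4 kcal/mol; the value computed at B3LYP-D3(BJ)/def2-SVP is -39.0 kcal/mol; 0.4 kcal/mol apart, inside the margin.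

How often such an estimate holds was counted on some computed cases of the class; for further cases it may hold less often.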